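As drawn, the reaction `CC(=O)/[CH:9]=[N+:3](/C)[CH2-:5].NC(=O)[CH:8]=[CH2:6]>>CC(=O)[C@H:9]1[N:3](C)[CH2:5][C@H:8](C(N)=O)[CH2:6]1` puts an acetyl group on C9 and a primary amide group on C8, and these are the only substituents other than hydrogen on the four carbons that take part, C5, C6, C8 and C9.

As drawn, from left to right, this step is a 1,3-dipolar cycloaddition of an azomethine ylide to an alkene.

The ylide, `[CH2-:5]/[N+:3](C)=[CH:9]\C(C)=O`, has a chain of three atoms, C9, N3 and C5, at its centre. C9 carries one hydrogen and the carbonyl carbon of the acetyl group, and it is joined to N3 by a double bond. N3 carries a methyl group and the formal positive charge. C5 is a methylene end with the formal negative charge, and it is drawn with a single bond to N3. The alkene, `[CH2:6]=[CH:8]C(N)=O`, is acrylamide. C6 is its unsubstituted methylene end, while C8 carries one hydrogen and the carbonyl carbon of the amide group, whose nitrogen bears two hydrogens.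

Two bonds form in this step, and both run between the two molecules. The new bond C9-C6 forms between the acetyl-bearing carbon of the ylide and the methylene end of the alkene. The new bond C5-C8 forms between the methylene end of the ylide and the amide-bearing carbon of the alkene. At each new bond, a carbon with a substituent meets a carbon with none. C6-C8 drops to a single bond, and so does C9-N3. No bond is drawn as breaking, and no hydrogen moves from one atom to another.

The product, `CC(=O)[C@@H:9]1[CH2:6][C@@H:8](C(N)=O)[CH2:5][N:3]1C`, is a saturated five-membered ring that runs N3, C5, C8, C6, C9 and back to N3. The formal charges of the ylide are gone from the drawing. The methyl group stays on N3, and the acetyl group stands on C9, next to N3. The amide group stands on C8, with C6 between it and C9 and with C5 between it and N3. C5 and C6 are both methylene carbons of the ring, and C8 and C9 are stereocentres drawn with a defined configuration. The carbonyl groups of the acetyl and amide substituents are drawn alike on both sides of the reaction. The transition state of this step has the endo shape.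

A bond's progress is the share made of its change in Wiberg bond order from end to end of the path; the energies, electronic, in the gas phase, at B3LYP-D3(BJ)/def2-SVP, count from the complex of the two partners. 5.2 kcal/mol up to the saddle point, -35.3 kcal/mol from end to end of the path. At the saddle point C9-C6 measures 2.28 Å (bond order 0.34) and C5-C8 measures 2.36 Å (bond order 0.28). The 258 steps of its class, computed alike, have a median of 27% for how far the two forming bonds have come at the saddle point, and eight of ten lie between 20% and 30%; here it is 30% on the mean: this step lies at the upper edge of that span, within a point of its end. Cut in two at their median reaction energy, -43.0 kcal/mol, these steps stand so: the more downhill half has its saddle points at a median of 26%, the other half at 27%: within a point of each other: in this class the two halves do not part; this step is of the less downhill half. Beside two other classes computed alike, from the most downhill on, each with its median reaction energy and the median of how far the bonds have come at its saddle points: this step's class, 258 steps: -43.0 kcal/mol, 27%; a transfer of two hydrogens from an amine borane to a carbonyl group, 97 steps: -15.3 kcal/mol, 38%; a retro-Diels-Alder loss of an alkyne from a 7-oxanorbornadiene to a furan, 90 steps: +11.2 kcal/mol, 60%. In this step's class the bonds have come within 7 points of the class's median in eight of ten or more of the steps: so much to allow for on a next step of the class. On the same geometries the more reliable ωB97M-V/def2-TZVP gives this step a reaction energy of -44.0 kcal/mol. At ωB97M-V/def2-TZVP the median reaction energy for this step's class would be about -52 kcal/mol in place of -43.0 kcal/mol.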